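In `FC(F)(F)[C:1]([CH:3]=[C:7]=[O:6])=[O:8]` the trifluoromethyl group sits on the carbonyl carbon C1, whose oxygen is O8. C1 is bonded to C3, which bears one hydrogen and no other group, and C3 is double-bonded to the ketene carbon C7, which is double-bonded in turn to O6. The second molecule, `C1C[C:2](=[O:4])CCO1`, is a saturated six-membered ring with one ring oxygen and one ketone group. Its carbonyl carbon C2 stands opposite the ring oxygen, carries the double-bonded oxygen O4 and has a methylene group on each side. The reaction as drawn is `FC(F)(F)[C:1]([CH:3]=[C:7]=[O:6])=[O:8].C1C[C:2](=[O:4])CCO1>>FC(F)(F)[C:1]1=[CH:3][C:7](=[O:6])[O:4][C:2]2(CCOCC2)[O:8]1`. The step drawn here, read from left to right, is a [4+2] cycloaddition of an alpha-oxoketene with a carbonyl compound to a 1,3-dioxin-4-one. Two bonds form between the molecules. O8-C2 joins the carbonyl oxygen of the oxoketene to the carbonyl carbon of the ketone, and C7-O4 joins the ketene carbon to the carbonyl oxygen of the ketone. Within the oxoketene, O8-C1 drops to a single bond, C3-C7 drops to a single bond and C1-C3 rises to a double bond. Within the ketone, C2-O4 drops to a single bond. As drawn, no bond breaks, and the product holds every atom of both molecules. The product contains a new six-membered ring made up of C1, C3, C7, O4, C2 and O8. C2 is now a spiro centre, bearing O4 and O8 and shared with the intact ring of the ketone. C1 bears the trifluoromethyl group and O8, and C7 bears O4 beside its carbonyl oxygen O6. Counted from the complex of the two partners: electronic energies, gas phase, geometries from B3LYP-D3(BJ)/def2-SVP throughout. Counted from the separated molecules this step's barrier at M06-2X/def2-TZVP is negative, -0.9 kcal/mol: the two first bind to a complex 7.7 kcal/mol below them, and the saddle point still lies below where they started; so the barriers here count from that complex. From M06-2X/def2-TZVP to ωB97M-V/def2-TZVP this step's barrier goes from 6.8 kcal/mol to 6.5 kcal/mol: by -0.3 kcal/mol. The 248 steps of its class computed alike show -1.1 kcal/mol in the median for that change, eight of ten between -1.5 kcal/mol and -0.7 kcal/mol: this step lies over the upper end of that span. A next step of this class computed alike: its barrier at M06-2X/def2-TZVP plus the class's median, give or take 0.4 kcal/mol, is what to expect at ωB97M-V/def2-TZVP: it held in eight of ten or more of these steps. For this step the sum did not come within the allowance: 5.7 kcal/mol, 0.8 kcal/mol from its barrier at ωB97M-V/def2-TZVP; without the median added the miss is 0.3 kcal/mol; this step is itself among the 248 steps counted.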